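What happens to the bonds when this azide meets this alkyne, and how high is the barrier?

Let us begin with the drawing, because a good deal can be read from it: `CC[N:5]=[N+:3]=[N-:2].Brc1ccc([C:1]#[CH:9])cc1>>CC[n:5]1[n:3][n:2][c:1](-c2ccc(Br)cc2)[cH:9]1`. In the azide, the ethyl group sits on N5. N3 is the central nitrogen, bonded to N5 and to N2, and it carries a formal positive charge. N2 is the terminal nitrogen, with a formal negative charge and no group on it. In the alkyne, C1 carries the bromophenyl ring, while C9 carries only its hydrogen. C9 and C1 are joined by the triple bond.

As drawn, from left to right, this step is a 1,3-dipolar cycloaddition of an azide to an alkyne.

Now look at what the product demands. Two bonds form: N5-C9 joins the nitrogen bearing the ethyl group to the carbon bearing the hydrogen, and N2-C1 joins the terminal nitrogen to the carbon bearing the bromophenyl ring. No bond breaks as drawn. The ring of the product has five atoms, three nitrogens and two carbons. Going round it, the ethyl group stands on N5, next to C9, and the bromophenyl ring stands on C1, next to N2.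

To follow this along the path, we need to fix our terms. Unless something else is named, an energy here is an electronic energy at B3LYP-D3(BJ)/def2-SVP in the gas phase and a barrier is counted from the complex of the two partners. The bond orders are of Wiberg's kind, in the IAO basis.

Take the two pairs of atoms that have to meet, N5 with C9 and N2 with C1. What separates them near the start of the stretch? 1% into the stretch of the path in which the bonds change, the electronic energy at B3LYP-D3(BJ)/def2-SVP in the gas phase stands at 13.6 kcal/mol above the complex of the two partners; N5-C9 is 2.44 Å long (bond order 0.08), N2-C1 is 2.61 Å long (0.06).

Where does the transition state lie? The transition state lies at 29% of the stretch of the path in which the bonds change.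

How far have the bond changes come there? Judged by how far the bond changes have come at the transition state, 21% on average (under 40% early, over 60% late), the transition state is early; the per cent of the stretch says where it lies on the way, which is another measure.

And how high does the path go? The calculation gives a 19.9 kcal/mol barrier above the complex of the two partners, in electronic energy at B3LYP-D3(BJ)/def2-SVP in the gas phase. Beside it stands a 23.7 kcal/mol barrier above the complex of the two partners, in electronic energy at ωB97M-V/def2-TZVP//B3LYP-D3(BJ)/def2-SVP in the gas phase.

Along the path the bonds change in one stage.

Now return to the same two pairs, N5 with C9 and N2 with C1, on the far side of the transition state. 96% into the stretch of the path in which the bonds change, the electronic energy at B3LYP-D3(BJ)/def2-SVP in the gas phase stands at 50.9 kcal/mol below the complex of the two partners; N5-C9 is 1.43 Å long (bond order 1.19), N2-C1 is 1.48 Å long (1.19).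

The path goes on beyond the point at 96% of that stretch: the energy there is still 19.9 kcal/mol above the minimum at the product end of the path. The step as a whole comes out with a -70.8 kcal/mol reaction energy between the minima at the two ends of the path, in electronic energy at B3LYP-D3(BJ)/def2-SVP in the gas phase.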